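Note to self: start with the groups on the reacting atoms, straight off the drawing: `Clc1ccc(C[C:3]#[CH:6])cc1.C1CO[BH:2]O1>>Clc1ccc(C/[CH:3]=[CH:6]/[B:2]2OCCO2)cc1`. The step drawn here, read from left to right, is a hydroboration of an alkyne by a free monomeric borane, boron and hydrogen adding to one side over four centres.

The left-hand molecule is a terminal alkyne. C6 is the end carbon, and beyond its triple bond to C3 it carries one hydrogen. C3 carries a methylene group, and that methylene sits on a benzene ring with a chlorine at the para position. The partner is a cyclic borane. Its ring has five members: a boron, two oxygens and two methylene carbons, with the two carbons bonded to each other. B2 is the boron of that ring, and its three neighbours are H2 and the two oxygens.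

On the right stands one molecule, an alkene whose two double-bonded carbons are C3 and C6. C6-B2 is a new bond, and it puts the boron ring on the end carbon, the one that held the alkyne's hydrogen. C3-H2 is a new bond as well, on the carbon with the methylene. B2-H2 breaks: H2 passes from boron to C3. C6-C3 is triple on the left and double on the right. In the product C6 carries its hydrogen, the boron and C3, while C3 carries the former H2, the methylene and C6. The neighbours of B2 are now C6 and its two oxygens. The double bond is drawn trans, with the methylene on C3 and the boron on C6 across from each other, and H2 and the boron on one side.

By reaction energy is meant the difference between the separate, relaxed molecules of the two sides; all energies are electronic energies in the gas phase; the geometries come from B3LYP-D3(BJ)/def2-SVP and stay the same at both levels. For this step the calculation gives a reaction energy of -47.5 kcal/mol at M06-2X/def2-TZVP and of -49.7 kcal/mol at ωB97M-V/def2-TZVP, a shift of -2.2 kcal/mol. In this class, with 155 steps counted, the shift has its median at -1.9 kcal/mol; -2.3 kcal/mol to -1.5 kcal/mol holds eight of ten; this step, one of those counted, lies inside that span. As to a further step of the class, the class's rule gives that step's reaction energy at ωB97M-V/def2-TZVP as the one at M06-2X/def2-TZVP less 1.9 kcal/mol, usually to within 0.4 kcal/mol, that span's farthest reach from its median; it is the shift's spread that the margin measures: how near either level comes to the true value is another matter. This step by the rule: -47.5 kcal/mol less 1.9 kcal/mol comes to -49.4 kcal/mol; at ωB97M-V/def2-TZVP the calculation gives -49.7 kcal/mol; the difference, 0.3 kcal/mol, is inside the margin; if the 1.9 kcal/mol is left out, the gap comes to 2.2 kcal/mol.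

How often such an estimate holds was counted on some computed cases of the class; for further cases it may hold less often.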